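Bonds to make, read off `CC(=O)[CH:5]=[N+:2]=[N-:9].Cc1ccc(C[C:3]#[CH:7])cc1>>CC(=O)[C@H:5]1[N:2]=[N:9][C:3](Cc2ccc(C)cc2)=[CH:7]1`: C5-C7 and N9-C3, both new. Nothing is drawn as breaking outright, but C5-N2 drops to a single bond, and C7-C3, triple in `C#CCc1ccc(C)cc1`, stands double in `CC(=O)[C@@H]1C=C(Cc2ccc(C)cc2)N=N1`. As drawn, from left to right, this step is a 1,3-dipolar cycloaddition of a diazo compound to an alkyne.

Atom bookkeeping for later. In `CC(=O)[CH:5]=[N+:2]=[N-:9]`, C5 carries one hydrogen and the carbonyl group, and N2 stands between C5 and N9, with the plus charge on N2 and the minus charge on N9 as drawn. In the alkyne, C7 is the end carbon with its hydrogen, and C3 carries the methylene group that leads to the methyl-substituted benzene ring. So C5 bonds to the end carbon of the alkyne, and N9 bonds to the carbon with the substituent. The product ring holds C5, N2, N9, C3 and C7, five atoms, with no formal charge left. C5 ends up as a ring carbon with four single bonds, still holding the carbonyl group and its hydrogen.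

At the saddle point the reacting atoms form a ring of five atoms, and the carbonyl group on C5 is s-trans, its oxygen on the side of its bond to C5 away from the double bond C5-N2. That saddle point and the minima on both sides were optimised at B3LYP-D3(BJ)/def2-SVP in gas phase. Every other level in these notes is a single point on those structures.

Open questions: how high is the barrier at the geometry's own level? What does each other level give for it, and what is the shift each time? What happens to the reaction energy from level to level?

Convention for these notes: unless the sentence names something else, read every energy as electronic energy at B3LYP-D3(BJ)/def2-SVP in the gas phase and every barrier as measured from the complex of the two partners.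

Start at the geometry's own level, where the calculation gives a 21.7 kcal/mol barrier at B3LYP-D3(BJ)/def2-SVP in the gas phase, in electronic energy, above the complex of the two partners. For the two ends of the path, this level's partner number is a reaction energy of -40.2 kcal/mol at B3LYP-D3(BJ)/def2-SVP in the gas phase, in electronic energy, between the minima at the two ends of the path.

Next, keep the functional and change the basis set. This single point has a 20.3 kcal/mol barrier at B3LYP-D3(BJ)/6-31G(d)//B3LYP-D3(BJ)/def2-SVP in the gas phase, in electronic energy, above the complex of the two partners. From B3LYP-D3(BJ)/def2-SVP to B3LYP-D3(BJ)/6-31G(d)//B3LYP-D3(BJ)/def2-SVP the barrier, counted from the complex of the two partners, falls by 1.4 kcal/mol; both barriers are in electronic energy in the gas phase. Its figure for the whole step is a reaction energy of -43.0 kcal/mol at B3LYP-D3(BJ)/6-31G(d)//B3LYP-D3(BJ)/def2-SVP in the gas phase, in electronic energy, between the minima at the two ends of the path.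

Now the other functional, on the basis set of the last single point. Here the saddle point sits at a 23.4 kcal/mol barrier at M06-2X/6-31G(d)//B3LYP-D3(BJ)/def2-SVP in the gas phase, in electronic energy, above the complex of the two partners. From B3LYP-D3(BJ)/def2-SVP to M06-2X/6-31G(d)//B3LYP-D3(BJ)/def2-SVP the barrier, counted from the complex of the two partners, rises by 1.7 kcal/mol; both barriers are in electronic energy in the gas phase. For the whole step this single point has a reaction energy of -45.3 kcal/mol at M06-2X/6-31G(d)//B3LYP-D3(BJ)/def2-SVP in the gas phase, in electronic energy, between the minima at the two ends of the path.

Last level: same functional again, with the remaining basis set. The calculation here gives a 25.0 kcal/mol barrier at M06-2X/6-311+G(d,p)//B3LYP-D3(BJ)/def2-SVP in the gas phase, in electronic energy, above the complex of the two partners. From B3LYP-D3(BJ)/def2-SVP to M06-2X/6-311+G(d,p)//B3LYP-D3(BJ)/def2-SVP the barrier, counted from the complex of the two partners, rises by 3.3 kcal/mol; both barriers are in electronic energy in the gas phase. The step as a whole comes out with a reaction energy of -40.1 kcal/mol at M06-2X/6-311+G(d,p)//B3LYP-D3(BJ)/def2-SVP in the gas phase, in electronic energy, between the minima at the two ends of the path.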